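Student: When the five-membered ring of `N[C:4]1=[C:5](N)[C:1](=[O:3])[CH2:9]O1` contracts to `NC(=C=O)C1(N)CO1`, what happens along the way, and how high is the climb?

Start with what the drawing tells you. The reactant is a ring of five atoms: an oxygen, the methylene carbon C9, the carbonyl carbon C1 with its oxygen O3, then C5 and C4, which share a double bond. Each of these two carbons carries an amino group, and C4 is also bonded to the ring oxygen. With labels the step is `N[C:4]1=[C:5](N)[C:1](=[O:3])[CH2:9]O1>>N[C:4]1([C:5](N)=[C:1]=[O:3])O[CH2:9]1`. C9-C1 breaks and C9-C4 forms, so the methylene carbon moves from one ring carbon to another while it stays attached to the ring oxygen. That leaves a ring of three atoms made of C4, C9 and the oxygen. C4-C5 drops to a single bond and C1-C5 rises to a double bond, so C1 ends outside any ring, doubly bonded to both C5 and O3. The reacting atoms C9, C1, C5 and C4 make up a ring of four atoms at the transition state.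

What would one anticipate from the structures alone? A forecaster reasoned that the small ring and the cumulated double bonds would be bought at the price of the conjugation between the amino groups and the carbonyl group. It reasoned that the product should therefore lie above the reactant, and that the return step should need only a push. From this the forecaster concluded that the forward barrier would be very large and that the transition state should look like the product. The forecaster thought that C4 could take up the migrating carbon only once C9-C1 was stretched, so that C9-C1 would change before C9-C4. It also expected the amino group on C5 to hold everything on a single continuous path without an intermediate.

Now walk the path. Two conventions come in here: unless something else is named, an energy here is an electronic energy at B3LYP-D3(BJ)/def2-SVP in the gas phase, and a barrier is counted from the minimum at the reactant end of the path, and bond orders are Wiberg bond orders in the IAO basis and charges are IAO charges. Look at where C9 stands between its old partner and its new one: 25% into the stretch of the path in which the bonds change, the electronic energy at B3LYP-D3(BJ)/def2-SVP in the gas phase stands at 53.7 kcal/mol above the minimum at the reactant end of the path; C9-C4 is 2.04 Å long (bond order 0.06), C9-C1 is 1.93 Å long (0.70). On the sequence of the two bonds, the blind forecast that C9-C1 would change before C9-C4 along the path has the numbers leaning its way: they put C9-C1 ahead, though not by enough on every measure for a firm call.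

Next, where is the top? The calculation gives a barrier of 77.2 kcal/mol in electronic energy above the minimum at the reactant end of the path at B3LYP-D3(BJ)/def2-SVP in the gas phase. Single-point energies on the same geometries give a barrier of 77.5 kcal/mol in electronic energy above the minimum at the reactant end of the path at ωB97M-V/def2-TZVP//B3LYP-D3(BJ)/def2-SVP in the gas phase. On the height, the blind forecast of 55.0 kcal/mol for the barrier in electronic energy above the minimum at the reactant end of the path at B3LYP-D3(BJ)/def2-SVP in the gas phase came out 22.2 kcal/mol too low. On the position of the summit, the blind forecast that the transition state would be late holds: judged by how far the bond changes have come, the transition state is late.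

Beyond the top, look at the three-membered ring and at the gap between C9 and C1: 98% into the stretch of the path in which the bonds change, the electronic energy at B3LYP-D3(BJ)/def2-SVP in the gas phase stands at 63.0 kcal/mol above the minimum at the reactant end of the path; C9-C4 is 1.53 Å long (bond order 0.89), C9-C1 is 2.52 Å long (0.03). As for the form of the path as a whole, the blind forecast that the path would run in one stage holds: the path has a single stage.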